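`CN(C)[C:8](=[CH2:4])[CH:1](N)[CH2:2][NH2:6]`

Six atoms make up the ring in which the bonds change at the transition state: H6, N6, C2, C1, C8 and C4. Each neighbouring pair in that list is a bond on which this reaction acts, and the ring closes through C4 and H6. The reaction as drawn is `CN(C)[C:8](=[CH2:4])[CH:1](N)[CH2:2][NH2:6]>>CN(C)/[C:8]([CH3:4])=[CH:1]/N.[NH:6]=[CH2:2]`.

Reading the reactant `[CH2:4]=[C:8]([CH:1](N)[CH2:2][NH2:6])N(C)C` along its chain, C8 carries a dimethylamino group and is doubly bonded to the methylene end C4. C8 is also joined to C1, which bears an amino group of its own and a bond to C2. C2 is a methylene carbon, and its other neighbour is N6, the nitrogen of a second amino group, with H6 as one of its two hydrogens. The product side holds two molecules. In `[CH3:4]/[C:8](=[CH:1]\N)N(C)C`, C4 is a methyl carbon carrying the former H6, and C8 is doubly bonded to C1, which keeps its amino group. In `[CH2:2]=[NH:6]`, C2 and N6 are what remains of the far end of the chain, joined by a double bond.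

The changes can be read from these drawings. C4-H6 forms, while N6-H6 and C1-C2 break. C2-N6 rises to a double bond, C1-C8 rises to a double bond and C8-C4 drops to a single bond. C1-C2 is the one link between the two product molecules, so its loss turns one molecule into two. Six bonds are therefore involved, and the drawing is silent on their timing.

That leaves questions for the path. Where along the stretch of bond change does the transition state lie? How high does it stand? Do the bonds change together or one after the other? And how does the energy at a point past the saddle compare with the product end?

Three of the six bonds serve as gauges along the way: C4-H6, N6-H6 and C1-C2. Charges are IAO charges and bond orders are Wiberg bond orders in the IAO basis. Unless something else is named, an energy here is an electronic energy at B3LYP-D3(BJ)/def2-SVP in the gas phase, and a barrier is counted from the minimum at the reactant end of the path.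

The place to look at now is the saddle point: the hydrogen H6 between N6 and C4, and the link from C1 to C2. The transition state lies at 39% of the stretch of the path in which the bonds change. At 39% of the stretch of the path in which the bonds change the electronic energy at B3LYP-D3(BJ)/def2-SVP in the gas phase is 42.4 kcal/mol above the minimum at the reactant end of the path, with C4-H6 at 1.28 Å (bond order 0.58), N6-H6 at 1.49 Å (0.33), C1-C2 at 1.95 Å (0.54). Taken as the barrier of the step, the climb comes out as a 42.4 kcal/mol barrier in electronic energy above the minimum at the reactant end of the path at B3LYP-D3(BJ)/def2-SVP in the gas phase. Beside it stands a 49.4 kcal/mol barrier in electronic energy above the minimum at the reactant end of the path at ωB97M-V/def2-TZVP//B3LYP-D3(BJ)/def2-SVP in the gas phase. Judged by how far the bond changes have come, the transition state is central, and the path runs in one stage.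

Now the question of sequence. The hydrogen transfer involves two of the gauges, and C1-C2 is the remaining one. For the two bonds to H6, along the path N6-H6 and C4-H6 change together. Each bond can also be placed on the stretch by its own progress. C4-H6 reaches half of its change at 36% of the stretch of the path in which the bonds change, and N6-H6 reaches half of its change at 35% of that stretch. For the link between the two fragments, C1-C2 reaches half of its change at 43% of that stretch. At the transition state, C4-H6 is further along than C1-C2, and N6-H6 is further along than C1-C2 at the transition state.

Past the saddle point, the next place to look is again H6 and the gap between C1 and C2. At 76% of the stretch of the path in which the bonds change the electronic energy at B3LYP-D3(BJ)/def2-SVP in the gas phase is 30.8 kcal/mol above the minimum at the reactant end of the path, with C4-H6 at 1.12 Å (bond order 0.86), N6-H6 at 1.94 Å (0.07), C1-C2 at 2.36 Å (0.15). At 76% of that stretch the path is not yet at its end: the energy there lies 15.5 kcal/mol above the minimum at the product end of the path. The calculation gives a 15.3 kcal/mol reaction energy in electronic energy between the minima at the two ends of the path at B3LYP-D3(BJ)/def2-SVP in the gas phase.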